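`O=[C:6]=[CH:9]Cl.CO[CH:3]=[C:1]=O`

A chlorine atom and a hydrogen sit on C9 of `O=[C:6]=[CH:9]Cl`, next to the ketene carbon C6, which is double-bonded to oxygen. A methoxy group and a hydrogen sit on C3 of `CO[CH:3]=[C:1]=O`, next to the ketene carbon C1, likewise double-bonded to oxygen. The product is drawn as `CO[C@@H:3]1[C:6](=O)[C@@H:9](Cl)[C:1]1=O`. The step drawn here, read from left to right, is a [2+2] cycloaddition of two ketenes to a cyclobutane-1,3-dione. Two bonds form between the molecules, C9-C1 and C6-C3, each joining the carbonyl carbon of one ketene to the substituted end of the other. C9-C6 drops to a single bond and C3-C1 drops to a single bond. In the new four-membered ring, C6 and C1 are ketone carbons on opposite corners, and C3 and C9, the other two corners, are stereocentres bearing the methoxy group and the chlorine. Both barriers are electronic energies in the gas phase, counted from the separated molecules, on geometries from B3LYP-D3(BJ)/def2-SVP. Between M06-2X/def2-TZVP and ωB97M-V/def2-TZVP this step's barrier moves by +0.3 kcal/mol: from 11.9 kcal/mol to 12.2 kcal/mol. The class's own record, 51 steps computed alike: a median move of -0.4 kcal/mol, eight of ten from -1.4 kcal/mol to +0.1 kcal/mol: this step lies over the upper end of that span. Little comes from the class's median move, -0.4 kcal/mol, so look to the allowance; the ωB97M-V/def2-TZVP barrier of a next step computed alike is estimated from its M06-2X/def2-TZVP barrier by adding the class's median, and 1.0 kcal/mol is the allowance: in eight of ten cases or more a counted step stayed within the allowance. Left as they are, this step's two barriers are 0.3 kcal/mol apart; the sum with the median is 11.5 kcal/mol, 0.7 kcal/mol the distance left: within the allowance; for this one step adding the median widens the miss; the allowance is the greater distance from the median to an end of the span, so a step past the end nearer the median may still lie within it. None of the 51 steps counted is this step.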